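Question: what does the computed free-energy barrier for the ring closure of `C[C:9](=[CH:1]\N)/[C:6](C)=[CH:4]/O` to `CC1=C(C)C(O)C1N` come to as a rate constant and a half-life?

Answer. The bonds change in a ring of four atoms: C1, C9, C6 and C4. In the labelled reactant `C[C:6](=[CH:4]\O)/[C:9](C)=[CH:1]/N` these four carbons make an open chain, with the amino group on C1, the hydroxyl group on C4 and a methyl group on each of C9 and C6. C4-C1 forms, and that closes the chain. C6-C4 drops to a single bond, C9-C1 drops to a single bond, and C6-C9 rises to a double bond. The result is `C[C:6]1=[C:9](C)[CH:1](N)[CH:4]1O`.

How high is the climb, and how long does it take at a given temperature? On the convention for the energies, barriers are counted from the minimum at the reactant end of the path; unless something else is named they are given in free energy (low modes after Grimme, 1 M), in the gas phase, at ωB97M-V/def2-TZVP//B3LYP-D3(BJ)/def2-SVP. For this closure the calculation finds a 30.5 kcal/mol barrier in free energy (low modes after Grimme, 1 M) above the minimum at the reactant end of the path at ωB97M-V/def2-TZVP//B3LYP-D3(BJ)/def2-SVP in the gas phase.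

A rate constant here is what transition state theory gives for that barrier at one temperature, for the gas phase. A half-life is the time after which half of the starting molecules are left at that rate constant.

At the coldest of three temperatures the theory gives an Eyring rate constant of 2.9 x 10^-10 s-1 at 298.15 K (25 °C), from the free energy (low modes after Grimme, 1 M) barrier carried to that temperature. This yields a half-life of 75.1 y at 298.15 K (25 °C), from the free energy (low modes after Grimme, 1 M) barrier carried to that temperature. That is longer than a working life. The next temperature brings an Eyring rate constant of 8.7 x 10^-7 s-1 at 353 K (80 °C), from the free energy (low modes after Grimme, 1 M) barrier carried to that temperature, which corresponds to a half-life of 9.3 d at 353 K (80 °C), from the free energy (low modes after Grimme, 1 M) barrier carried to that temperature. That is a time measured in days. At the hottest point the result is an Eyring rate constant of 7.3 x 10^-5 s-1 at 393 K (120 °C), from the free energy (low modes after Grimme, 1 M) barrier carried to that temperature, and with it a half-life of 2.6 h at 393 K (120 °C), from the free energy (low modes after Grimme, 1 M) barrier carried to that temperature. That is a matter of hours, within a working day.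

All six values are estimates, to be read with this caution. None of these times is sharper than the barrier behind it, and a barrier at this level may be off by 3 to 5 kcal/mol, which at room temperature is a factor of about 160 to 4,600 in rate.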